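The forecaster thought first of the small ring that this fragmentation would demand. It reasoned that a hydrogen bridging two carbons tied to one nitrogen should meet acute angles and poor orbital alignment, and that a shift through four centres should therefore be costly. The forecaster argued further that the acceptor carbon would have to rehybridise, and it concluded that the barrier should lie in the range it thought typical of such hydrogen migrations.

The drawn structures set the frame. The reactant is `[H]/N=[CH:1]\[N:2](O)[CH:8]=C`, and the products are `N=[CH2:1]` and `C=[C:8]=[N:2]O`. C1 and C8 are both bonded to N2 in the reactant, and N2 carries a hydroxyl group. Between reactant and products, C1-H8 forms, C8-H8 breaks and N2-C1 breaks. The reacting atoms C1, N2, C8 and H8 make up a ring of four atoms at the transition state.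

On the look of that transition state, the forecaster reasoned from the products. It thought that the cumulated fragment would be costly to make, and it judged that the small imine would not compensate for this. The forecaster inferred that the transition state should sit late. For the geometry it pictured the hydrogen leaning toward C1, and it expected a C1-H8 distance beyond that of a normal bond between carbon and hydrogen. The forecaster expected N2-C1 to be stretched beyond a single bond without being broken.

The geometry of the saddle point comes next. The calculation gives 1.27 Å for C1-H8 and 1.69 Å for C8-H8 and 1.58 Å for N2-C1 at the transition state. On the two bonds to the migrating hydrogen: C1-H8 at the transition state, 1.27 Å, is shorter than C8-H8, 1.69 Å.

A word on definitions: charges are IAO charges and bond orders are Wiberg bond orders in the IAO basis, at B3LYP-D3(BJ)/def2-SVP on the data set's geometries. The calculation assigns a bond order of 0.57 for C1-H8 at the transition state, a bond order of 0.25 for C8-H8 and a bond order of 0.75 for N2-C1. The fourth bond of the ring is described by a bond order of 1.52 for N2-C8. On how far each bond to hydrogen has come: C1-H8 has made 60% of its change in bond order, and C8-H8 has made 73% of its change in bond order. For the bond between nitrogen and carbon, N2-C1 has made 33% of its change in bond order. Two statements of the calculation set this bond against the others: C1-H8 is further along than N2-C1 at the transition state, and at the transition state, C8-H8 is further along than N2-C1. As an overall figure, on average the three forming and breaking bonds stand at 55% of their change in bond order at the transition state. The charges on the ring atoms are given as H8 with a charge of 0.09 e, C8 with a charge of 0.09 e and N2 with a charge of 0.02 e.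

The remaining question is how high the saddle point stands. On conventions: what follows is electronic energy at B3LYP-D3/TZVP in the gas phase wherever nothing else is named, with each barrier counted from the reactant as the data set optimised it on its own. The saddle point and the energies, at B3LYP-D3/TZVP, come from the RGD1 data set, which assigned the saddle point to this reaction with a trained classifier and reports no path followed from it at a DFT level; ours, on the data set's geometries, are the bond orders and charges, at B3LYP-D3(BJ)/def2-SVP. The calculation gives a 96.0 kcal/mol barrier in electronic energy at B3LYP-D3/TZVP in the gas phase (above the reactant as the data set optimised it on its own). For the two sides it gives a reaction energy of 33.0 kcal/mol in electronic energy at B3LYP-D3/TZVP in the gas phase (between the molecules of the two sides, each as the data set optimised it on its own). For the back reaction the calculation gives a reverse barrier in electronic energy at B3LYP-D3/TZVP in the gas phase (above the separate products, each as the data set optimised it on its own) that comes to 63.0 kcal/mol.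

The verdicts can now be set down item by item. On the forming bond: the blind forecast of 1.42 Å for C1-H8 at the transition state came out 0.15 Å too long, which counts as a hit. On the breaking bond of the backbone: the forecast of 1.85 Å for N2-C1 came out 0.27 Å too long. On the position of the transition state: the blind forecast that the transition state would be late does not hold: this is a central transition state. On the barrier: the blind forecast of 62.0 kcal/mol for the barrier in electronic energy at B3LYP-D3/TZVP in the gas phase (above the reactant as the data set optimised it on its own) came out 34.0 kcal/mol too low.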